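`[Pd:2](<-[C:5]1N(C=CN1c1c(C)cc(C)cc1C)c1c(C)cc(C)cc1C)([Cl:3])[CH2:1][CH2:6]c1c(-c2cccc3cc[nH]c32)cc(c2c1[C@H](C)CC(C)(C)N2)C`

We start with the organic partner, an alkyl chain whose end carbon C1 sits on Pd2 and whose neighbour C6 carries H6 and an aryl group. We put the whole step on the board: `[Pd:2](<-[C:5]1N(C=CN1c1c(C)cc(C)cc1C)c1c(C)cc(C)cc1C)([Cl:3])[CH2:1][CH2:6]c1c(-c2cccc3cc[nH]c32)cc(c2c1[C@H](C)CC(C)(C)N2)C>>[PdH:2]<-1([Cl:3])(<-[C:5]2N(c3c(cc(C)cc3C)C)C=CN2c2c(C)cc(cc2C)C)<-[CH2:1]=[CH:6]1c1c(cc(c2NC(C)(C)C[C@H](c12)C)C)-c1c2[nH]ccc2ccc1`

What happens here is the loss of a beta hydrogen from a palladium alkyl to the metal. Arrows in the drawing mark ligand atoms that lend electrons to the metal, and arrows from neighbouring carbons stand for one side-on hold. Behind both energies and geometries stands the neural network potential OrbMol v2. The ligands on Pd2 at the start include a dimesityl imidazolylidene carbene and chloride. In that carbene, C5 lies between the ring nitrogens of a five-membered ring, and each nitrogen holds a benzene ring dressed with methyls.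

Now we read the aryl group on C6. It is a benzene ring fused to a six-membered ring that contains an amine nitrogen, a carbon with paired methyls and a stereocentre with its own methyl. That stereocentre flanks the carbon holding C6 on one side. On the other side sits an indole, attached through its benzene ring at the carbon beside the junction that bears the indole nitrogen. By the drawing, Pd2-H6 forms, and C6-H6 breaks; C6 joins Pd2 as part of the bound alkene.

What does the drawing leave open? Does anything already touch the metal at the start? The drawing omits it, but at the start H6 and C6 are already held by Pd2, an agostic contact. Which groups face each other across Pd2 along the way? At the start C1 stands across Pd2 from C5, at the end the former H6 from Cl3; forms with the ligands rearranged were not examined.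

How far has the hydrogen travelled by the saddle point? C6-H6 passes from 1.23 Å in the first minimum to 1.64 Å at the transition state. At the saddle point Pd2-H6 is 1.55 Å, in the second minimum 1.53 Å. What happens between the metal and the chain carbons? Pd2-C6 runs from 2.27 Å in the first minimum to 2.24 Å at the saddle point. In the first minimum Pd2-C1 is 2.02 Å, at the transition state 2.13 Å, in the second minimum 2.29 Å. Does the chain itself turn into the alkene? C1-C6 is 1.48 Å in the first minimum, 1.41 Å at the saddle point and 1.36 Å in the second minimum. The angle C6-H6-Pd2 is 89° in the transition structure and 70° in the second minimum. And what do the remaining ligands do? At the transition state Pd2-C5 measures 2.06 Å; it is 2.11 Å in the first minimum and 1.99 Å in the second minimum. Pd2-Cl3 comes to 2.39 Å in the transition state, against 2.34 Å in the first minimum and 2.43 Å in the second minimum.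

We turn to the energies now. OrbMol v2 imitates ωB97M-V/def2-TZVPD; a small network trained at this level on similar steps corrected the electronic energies. Zero-point energy is not part of the electronic energies, while a hydrogen moves in this step. Numbers mean gas-phase electronic energy, measured from the starting form. The step takes a climb of 1.7 kcal/mol to the saddle point. The barrier rests on a single initial conformer. The end lies 2.8 kcal/mol below the start. In one direction, forward or back, the barrier is near the error of the method.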